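`COC[C+]([CH:6]=[CH2:3])[CH:9]=[CH2:4]>>COCC1=[CH:9][CH2:4][CH2:3][CH+:6]1`

`CC(C)(C)[C+]([CH:6]=[CH2:3])[CH:9]=[CH2:4]>>CC(C)(C)C1=[CH:9][CH2:4][CH2:3][CH+:6]1`

As drawn, from left to right, either reaction is a 4 pi electrocyclic ring closure of a pentadienyl cation.

The single change between the two structures is the group on the central, unlabelled carbon: a methoxymethyl group in the methoxymethyl member, a tert-butyl group in the tert-butyl member. Each molecule is a chain of five carbons with the positive charge drawn on that central carbon. Two vinyl arms flank it, one made of C6 and C3, the other of C9 and C4. In both reactions the end carbons join: C3-C4 forms, C3-C6 drops to a single bond, and C9-C4 drops to a single bond. As drawn, no bond breaks. The changed group stands on a carbon that is one bond from C6 and C9 and two bonds from C3 and C4, the ends of the new bond. Each product is a five-membered ring of the central carbon, C9, C4, C3 and C6. The group stays on the former central carbon, now double-bonded to C9, and the positive charge is drawn on C6.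

Both members' barriers are counted from the reactant at its lowest located minimum; no structure is optimised anew in the solvent model: the geometries are the gas-phase ones; the numbers compared are electronic energies at B3LYP-D3(BJ)/def2-SVP; gaps of 1.0 kcal/mol or less are left uncalled. The methoxymethyl member's barrier stands at 8.6 kcal/mol and the tert-butyl member's at 7.8 kcal/mol in the gas phase; at 0.8 kcal/mol apart the two are too close to call. In a conductor-like polarizable continuum model of toluene the barrier is 7.8 kcal/mol for the methoxymethyl member and 6.6 kcal/mol for the tert-butyl member; the tert-butyl member's is the lower by 1.2 kcal/mol. Between the gas phase and the conductor-like model of toluene the two barriers move by -0.8 kcal/mol (the methoxymethyl member) and -1.2 kcal/mol (the tert-butyl member); with its sign, as the tert-butyl member's barrier less the methoxymethyl member's, the gap reads -0.8 kcal/mol and then -1.2 kcal/mol: a move of 0.4 kcal/mol. Taking the counted pairs of the class together, 44 pairs of 31 reactions, a gap moves by 0.7 kcal/mol in the median where a barrier moves by 1.4 kcal/mol (sizes alone), and by 1.1 kcal/mol or less in eight pairs of ten; among the 39 pairs with a called gap in the gas phase the order is the same in the conductor-like model of toluene for 37, the other way round for none and too close to call for 2; this pair is one of those counted. As for a further pair of this class, the estimate of the gap in the conductor-like model of toluene is the gap in the gas phase, to within 1.1 kcal/mol in eight cases of ten; against a gap's 0.7 kcal/mol, a barrier's own median move is 1.4 kcal/mol: twice as much or more; the 1.1 kcal/mol comes from the spread of the gaps' moves and says nothing of the error of the continuum model. This pair's own move of the gap, 0.4 kcal/mol, lies within the 1.1 kcal/mol that covers eight cases of ten; too close to call in the gas phase, the pair's order is called in the conductor-like model of toluene: the tert-butyl member has the lower barrier.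

How often such an estimate holds was counted on some computed cases of the class; for further cases it may hold less often.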